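Start with what you can read off the drawing: `Br/[CH:3]=[CH:8]/[CH:1]=[CH:2]/COC[CH:6]=[CH2:4]>>Br[C@H:3]1[CH2:4][C@@H:6]2COC[C@H:2]2[CH:1]=[CH:8]1`. Bromine sits on C3, one end of a conjugated chain of four carbons, C3, C8, C1 and C2. At the other end, C2 carries a methylene group, which is joined through oxygen to a second methylene group on C6. C6 and C4 make up a terminal alkene, and C4 is its bare methylene end.

Which bonds change? Two bonds form, C2-C6 and C3-C4. C1-C8 rises to a double bond, while C2-C1, C8-C3 and C6-C4 each drop to a single bond. The product carries a six-membered carbon ring fused to a five-membered ring that holds the oxygen.

The step drawn here, read from left to right, is an intramolecular Diels-Alder reaction. At this saddle point the ring fusion is trans.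

What would you expect from these structures alone? The forecaster judged the alkene unactivated. The forecaster thought the bromine close to neutral in its effect. The forecaster reasoned that the trans tether would raise the barrier a little. For the reaction energy, the forecaster reasoned that turning two pi bonds into two sigma bonds would release a great deal of energy. It argued that the lost diene conjugation, the fused ring and the trans tether would offset part of that gain.

Now to the numbers: here the level is ωB97M-V/def2-TZVP//B3LYP-D3(BJ)/def2-SVP in the gas phase, energies are told in electronic energy and a barrier is measured from the reactant at its lowest located minimum, save where something else is named. The calculation finds a 26.5 kcal/mol barrier at ωB97M-V/def2-TZVP//B3LYP-D3(BJ)/def2-SVP in the gas phase, in electronic energy, above the reactant at its lowest located minimum. The blind forecast of 25.0 kcal/mol for the barrier in electronic energy above the reactant at its lowest located minimum at ωB97M-V/def2-TZVP//B3LYP-D3(BJ)/def2-SVP in the gas phase lies 1.5 kcal/mol under the calculated value and counts as a hit.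

What happens when you change the kind of energy? Next in line comes a 27.4 kcal/mol barrier at ωB97M-V/def2-TZVP//B3LYP-D3(BJ)/def2-SVP in the gas phase, in electronic energy with zero-point energy, above the reactant at its lowest located minimum. After it stands a 26.1 kcal/mol barrier at ωB97M-V/def2-TZVP//B3LYP-D3(BJ)/def2-SVP in the gas phase, in enthalpy, above the reactant at its lowest located minimum.

The free energy of activation is the free-energy difference between the saddle point and the reactant, the quantity that enters the rate. Here you get a 30.3 kcal/mol barrier at ωB97M-V/def2-TZVP//B3LYP-D3(BJ)/def2-SVP in the gas phase, in free energy (harmonic, 1 atm), above the reactant at its lowest located minimum. Treat the low modes differently and you have a 29.4 kcal/mol barrier at ωB97M-V/def2-TZVP//B3LYP-D3(BJ)/def2-SVP in the gas phase, in free energy (low modes after Grimme, 1 atm), above the reactant at its lowest located minimum. And the standard state? The harmonic route gives a 30.3 kcal/mol barrier at ωB97M-V/def2-TZVP//B3LYP-D3(BJ)/def2-SVP in the gas phase, in free energy (harmonic, 1 M), above the reactant at its lowest located minimum. The route through the low modes gives a 29.4 kcal/mol barrier at ωB97M-V/def2-TZVP//B3LYP-D3(BJ)/def2-SVP in the gas phase, in free energy (low modes after Grimme, 1 M), above the reactant at its lowest located minimum.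

What about the method? Keep the geometries and swap the functional and basis: with the saddle point and the minima on both sides kept as optimised at B3LYP-D3(BJ)/def2-SVP, the barrier in electronic energy above the reactant at its lowest located minimum in the gas phase comes to 22.4 kcal/mol at B3LYP-D3(BJ)/def2-SVP, 28.5 kcal/mol at B3LYP/6-31G(d), 26.4 kcal/mol at M06-2X/def2-TZVP, 27.9 kcal/mol at ωB97X-D/def2-TZVP and 26.5 kcal/mol at ωB97M-V/def2-TZVP. How far does each one sit from the level of the geometries? Take them in turn. Set against B3LYP-D3(BJ)/def2-SVP, B3LYP/6-31G(d)//B3LYP-D3(BJ)/def2-SVP raises the barrier, counted from the reactant at its lowest located minimum, by 6.1 kcal/mol; both barriers are in electronic energy in the gas phase. Set against B3LYP-D3(BJ)/def2-SVP, M06-2X/def2-TZVP//B3LYP-D3(BJ)/def2-SVP raises the barrier, counted from the reactant at its lowest located minimum, by 4.0 kcal/mol; both barriers are in electronic energy in the gas phase. Set against B3LYP-D3(BJ)/def2-SVP, ωB97X-D/def2-TZVP//B3LYP-D3(BJ)/def2-SVP raises the barrier, counted from the reactant at its lowest located minimum, by 5.5 kcal/mol; both barriers are in electronic energy in the gas phase.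

Where does the step lead? The calculation arrives at a -38.5 kcal/mol reaction energy at ωB97M-V/def2-TZVP//B3LYP-D3(BJ)/def2-SVP in the gas phase, in electronic energy, between the reactant and the product, each at its lowest located minimum. The blind forecast of -32.0 kcal/mol for the reaction energy in electronic energy between the reactant and the product, each at its lowest located minimum at ωB97M-V/def2-TZVP//B3LYP-D3(BJ)/def2-SVP in the gas phase lies 6.5 kcal/mol over the calculated value. The path has a -43.4 kcal/mol reaction energy at ωB97M-V/def2-TZVP//B3LYP-D3(BJ)/def2-SVP in the gas phase, in electronic energy, between the minima at the two ends of the path. It also has a -40.5 kcal/mol reaction energy at B3LYP-D3(BJ)/def2-SVP in the gas phase, in electronic energy, between the minima at the two ends of the path.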